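The forecaster could see the drawn structures, the list of bonds that change, and the level and medium asked for. It could see no energy, no length and no bond order. The reactant is `[H]/N=C\OC(=O)O`, with labels `[H]/N=[CH:6]\[O:3][C:1](=O)[OH:5]`, and it ends as `O=C=O` and `[H]/N=C\O`.

What has to happen can be read from the drawing. C1 carries the hydroxyl oxygen O5 and is joined to C6 through the bridging oxygen O3. C6-O5 forms, C6-O3 breaks and C1-O5 breaks. The reacting atoms C1, O3, C6 and O5 form a ring of four atoms at the transition state.

How high did the climb look from the structures alone? The forecaster reasoned that a ring of this size forces poor orbital overlap and that all the changing bonds would have to be partial at once. It thought that this should make the shift costly. The forecaster argued that C6 should accept the hydroxyl oxygen readily and that the departure of a very stable neutral molecule should take something off the cost.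

What of the geometry? The forecaster pictured the two bonds to O5 as roughly balanced at the saddle point. It expected C1-O5 to be stretched past a normal single bond. It expected C6-O5 to be somewhat longer still, since the forecaster thought that O5 would remain more tightly bound to C1. The forecaster judged that making and breaking would each be about midway, so it expected a central transition state.

Now the calculation, beginning with the saddle point itself. The optimised structure has a single imaginary frequency of 591i cm-1, and the path has a single stage.

Where does the new bond stand? The saddle point shows C6-O5 measuring 1.80 Å at the transition state, and its value on arrival is C6-O5 measuring 1.36 Å at the product end of the path. On this distance, the blind forecast of 1.95 Å for C6-O5 at the transition state is 0.15 Å longer than the calculated value and counts as a hit.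

The bond from the hydroxyl oxygen to the carbonate carbon comes next. It starts with C1-O5 measuring 1.34 Å at the reactant end of the path and the saddle point has C1-O5 measuring 1.56 Å at the transition state. The forecast of 1.85 Å for C1-O5 is 0.29 Å longer than the calculated value.

The third bond of the ring had no figure attached to it. In the calculation, C6-O3 at the transition state, 1.97 Å, is longer than C1-O5, 1.56 Å.

How far have the bonds come? For what follows, the charges are IAO charges and the bond orders are of Wiberg's kind, in the IAO basis, at B3LYP-D3(BJ)/def2-SVP. By that count C6-O3 has covered 69% of the way to its product bond order at the transition state, while C6-O5 has covered 41% of the way to its product bond order and C1-O5 has covered 39% of the way to its product bond order. Over the set, the three forming and breaking bonds have made 49% of their change in bond order on average. As to the place of the saddle point on the path, the blind forecast that the transition state would be central holds: the transition state is central.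

What does the passage cost? For the energies, barriers are counted from the minimum at the reactant end of the path; unless something else is named they are given in electronic energy, in the gas phase, at ωB97M-V/def2-TZVP//B3LYP-D3(BJ)/def2-SVP. Between its two ends the step has a reaction energy of -10.3 kcal/mol in electronic energy between the minima at the two ends of the path at ωB97M-V/def2-TZVP//B3LYP-D3(BJ)/def2-SVP in the gas phase. Across the levels, the barrier in electronic energy above the minimum at the reactant end of the path in the gas phase, always with the saddle point and the minima on both sides as optimised at B3LYP-D3(BJ)/def2-SVP, comes to 50.3 kcal/mol at B3LYP-D3(BJ)/def2-SVP, 54.2 kcal/mol at M06-2X/def2-TZVP and 51.1 kcal/mol at ωB97M-V/def2-TZVP. Regarding this height, the blind forecast of 39.0 kcal/mol for the barrier in electronic energy above the minimum at the reactant end of the path at ωB97M-V/def2-TZVP//B3LYP-D3(BJ)/def2-SVP in the gas phase lies 12.1 kcal/mol under the calculated value.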